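Student: What does `C[O:6][C@H:5](N)[C:4](C)(O)[OH:7]>>C[O:6][C@@:4](C)(O)[C@H:5](N)[OH:7]` ask of its bonds, and what should I allow for when I take its barrier over to a next step of its kind?

Tutor: C4-O6 and C5-O7 have to be made, and C4-O7 and C5-O6 have to be broken. The steps of one class all share one pattern of changing bonds between the same elements; in this step two carbon-oxygen bonds form and two carbon-oxygen bonds break; the members are steps that start from one molecule, taken from two public data sets and computed anew. In the steps of one class the same bonds change and the same ones share an atom; the members have at most 9 non-hydrogen atoms.

Look at the reactant, `C[O:6][C@H:5](N)[C:4](C)(O)[OH:7]`, around its two reacting carbons, which are bonded to each other. C4 carries a methyl group and two hydroxyl groups, and O7 is the oxygen of one of those hydroxyl groups. C5 carries a hydrogen, an amino group and a methoxy group, whose oxygen is O6, and it is a stereocentre as drawn. The two reacting oxygens therefore stand on neighbouring carbons, each on its own. At the saddle point the reacting atoms C4, O6, C5 and O7 form a ring of four atoms.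

In the product, `C[O:6][C@@:4](C)(O)[C@H:5](N)[OH:7]`, C4 bears the methoxy group through the new C4-O6 bond, along with its methyl group and one hydroxyl group, and C5 bears a hydroxyl group through the new C5-O7 bond, along with its amino group and hydrogen. C4 is a stereocentre in the drawing of the product; in the reactant, with its two hydroxyl groups, it is none.

The geometries come from B3LYP-D3(BJ)/def2-SVP; the barriers, electronic energies in the gas phase, count from the minimum at the reactant end of the path. 77.6 kcal/mol at B3LYP-D3(BJ)/def2-SVP, 81.2 kcal/mol at ωB97M-V/def2-TZVP: this step's barrier moves by +3.6 kcal/mol between the two. For that change the class's median is +3.4 kcal/mol over 127 steps computed alike; eight of ten lie between +0.9 kcal/mol and +5.3 kcal/mol; this step lies inside that span. What carries over to a next step computed alike is the barrier at B3LYP-D3(BJ)/def2-SVP plus the class's median, with an allowance of 2.5 kcal/mol, as an estimate of the barrier at ωB97M-V/def2-TZVP: it held in eight of ten or more of these steps. For this step the sum of 77.6 kcal/mol and the median is 81.0 kcal/mol; the barrier at ωB97M-V/def2-TZVP is 81.2 kcal/mol, 0.2 kcal/mol away, within the allowance; without the median the distance is 3.6 kcal/mol. This step belongs to the 127 steps counted.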